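What happens, bond by bond, in the step `c1ccc([C:7]#[N+:5][CH2-:2])cc1.N#CC[N:6]=[CH2:8]>>N#CC[N:6]1[CH2:2][N:5]=[C:7](c2ccccc2)[CH2:8]1`, and how high is its barrier?

Two bonds form, C7-C8 and C2-N6, and no bond breaks. C8-N6 drops to a single bond, and N5-C7 drops to a double bond. The step drawn here, read from left to right, is a 1,3-dipolar cycloaddition of a nitrile ylide to an imine. Partner A is `[CH2-:2][N+:5]#[C:7]c1ccccc1`, which bears C2, N5 and C7, and partner B is `[CH2:8]=[N:6]CC#N`, which bears N6 and C8. Partner A carries the phenyl ring on C7 and a methylene end at C2; partner B carries a methylene end at C8 and the cyanomethyl group on N6. The product is a five-membered ring.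

How far have the new bonds come at the transition state? Charges are IAO charges and bond orders are Wiberg bond orders in the IAO basis, at B3LYP-D3(BJ)/def2-SVP. The optimised saddle structure has lengths of 2.22 Å for C7-C8 and 2.57 Å for C2-N6 at the transition state. The path closes with C7-C8 at 1.52 Å at the product end of the path and C2-N6 at 1.47 Å. In terms of bond order, the saddle point carries a bond order of 0.32 for C7-C8 at the transition state and a bond order of 0.18 for C2-N6. C7-C8 stands at 30% of its change in bond order, and C2-N6 stands at 18% of its change in bond order. C8-N6, the double bond of partner B, has a bond order of 1.66 for C8-N6, and C2-N5 in partner A has a bond order of 1.54 for C2-N5. Where does this place the saddle point between the reactants and the product? The saddle point is early, and on average the two forming bonds stand at 24% of their change in bond order at the transition state.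

Which partner gives electrons as the new bonds take shape? Partner A has given up 0.23 e of charge at the transition state, and partner B has taken up 0.23 e of charge at the transition state. On the frontier orbitals of the separate partners, the gap from the HOMO of partner B to the LUMO of partner A at B3LYP-D3(BJ)/def2-SVP, 6.1 eV, is larger than the gap from the HOMO of partner A to the LUMO of partner B at B3LYP-D3(BJ)/def2-SVP, 4.5 eV.

Now the energies. Energies are given in electronic energy at ωB97M-V/def2-TZVP//B3LYP-D3(BJ)/def2-SVP in the gas phase, unless something else is named, and a barrier is counted from the complex of the two partners. What does it cost to bend each partner into shape? In the calculation, the electronic distortion energy of partner B at B3LYP-D3(BJ)/def2-SVP in the gas phase, 6.8 kcal/mol, is smaller than that of partner A, 8.5 kcal/mol. Set against that cost stands an electronic interaction energy of -17.4 kcal/mol between the two distorted partners at the transition state at B3LYP-D3(BJ)/def2-SVP in the gas phase.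

How high is the barrier itself? The calculation gives a barrier in electronic energy above the complex of the two partners at ωB97M-V/def2-TZVP//B3LYP-D3(BJ)/def2-SVP in the gas phase that comes to 5.7 kcal/mol. Where does the step end? The path arrives at a reaction energy of -66.4 kcal/mol in electronic energy between the minima at the two ends of the path at ωB97M-V/def2-TZVP//B3LYP-D3(BJ)/def2-SVP in the gas phase.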